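Notes to self on the step `C=[C:1]([OH:5])[N:4](N)[C:8](C)=O>>C[C:8](=O)[OH:5].C=[C:1]=[N:4]N`. Start with what sits where in `C=[C:1]([OH:5])[N:4](N)[C:8](C)=O`. C1 is the inner carbon of a terminal alkene; it carries the hydroxyl oxygen O5 and is bonded to N4. N4 has three neighbours: C1, an amino group, and the acetyl carbon C8, which bears a methyl group and a carbonyl oxygen. O5 and C8 are both one atom away from the C1-N4 pair, on opposite ends of it.

The products are acetic acid `C[C:8](=O)[OH:5]` and the cumulated fragment `C=[C:1]=[N:4]N`. Reading the two sides against each other: C8-O5 forms, N4-C8 breaks, C1-O5 breaks, and N4-C1 rises to a double bond. The hydroxyl group moves as a whole from C1 to C8, and its hydrogen stays on O5. At the saddle point the reacting atoms C1, O5, C8 and N4 form a ring of four atoms.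

The saddle point and the minima on both sides of it were optimised at B3LYP-D3(BJ)/def2-SVP; the other levels are single points on those geometries. Questions to keep open: how high is the barrier at the level of the geometries, what do the two other levels give, and which way does each shift go?

Convention for these notes: energies are given in electronic energy at B3LYP-D3(BJ)/def2-SVP in the gas phase, unless something else is named, and a barrier is counted from the minimum at the reactant end of the path.

For the barriers, the barrier in electronic energy above the minimum at the reactant end of the path in the gas phase, always with the saddle point and the minima on both sides as optimised at B3LYP-D3(BJ)/def2-SVP, comes to 71.1 kcal/mol at B3LYP-D3(BJ)/def2-SVP, 73.8 kcal/mol at M06-2X/def2-TZVP and 70.3 kcal/mol at ωB97M-V/def2-TZVP.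

Now the reaction energies, in the same order of levels. The geometry's own level gives a reaction energy of 20.7 kcal/mol in electronic energy between the minima at the two ends of the path at B3LYP-D3(BJ)/def2-SVP in the gas phase. Next comes a reaction energy of 20.4 kcal/mol in electronic energy between the minima at the two ends of the path at M06-2X/def2-TZVP//B3LYP-D3(BJ)/def2-SVP in the gas phase. The third level yields a reaction energy of 19.8 kcal/mol in electronic energy between the minima at the two ends of the path at ωB97M-V/def2-TZVP//B3LYP-D3(BJ)/def2-SVP in the gas phase.

Then the shifts of the barrier against the geometry's own level. In electronic energy in the gas phase, the change from B3LYP-D3(BJ)/def2-SVP to M06-2X/def2-TZVP//B3LYP-D3(BJ)/def2-SVP raises the barrier, counted from the minimum at the reactant end of the path, by 2.8 kcal/mol. In electronic energy in the gas phase, the change from B3LYP-D3(BJ)/def2-SVP to ωB97M-V/def2-TZVP//B3LYP-D3(BJ)/def2-SVP moves the barrier, counted from the minimum at the reactant end of the path, by 0.8 kcal/mol, which counts as about the same.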